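For the step `CC[N+:5](=[CH2:8])[O-:1].c1coc([C:2]#[CH:9])c1>>CC[N:5]1[CH2:8][C:2](c2ccco2)=[CH:9][O:1]1`, how far does the computed barrier differ from level to level on the same structures?

The bonds C8-C2 and O1-C9 have to be made. As drawn, no bond has to break outright. C8-N5 drops to a single bond, and C2-C9 drops to a double bond. C8 is the methylene carbon on N5, which carries the ethyl group and the formal positive charge, and O1 carries the formal negative charge. C2 bears the furan ring, and C9 is the terminal carbon of the triple bond. The new bonds close a five-membered ring of N5, C8, C2, C9 and O1, and the product carries no formal charges. As drawn, from left to right, this step is a 1,3-dipolar cycloaddition of a nitrone to an alkyne.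

At the saddle point the reacting atoms form a ring of five atoms. This saddle point and the minima on both sides were optimised at B3LYP-D3(BJ)/def2-SVP, and every other level is a single point on those structures. How high is the barrier at that level, what does each other level do to it, and what is the reaction energy at each? The setting, unless another is named: electronic energy, B3LYP-D3(BJ)/def2-SVP, the gas phase, with a barrier measured from the separated molecules.

Start with the shifts, and first with a change of functional on the same basis set. In electronic energy in the gas phase, the change from B3LYP-D3(BJ)/def2-SVP to ωB97X-D/def2-SVP//B3LYP-D3(BJ)/def2-SVP raises the barrier, counted from the separated molecules, by 2.4 kcal/mol. The next level keeps that functional and changes the basis set as well. In electronic energy in the gas phase, the change from B3LYP-D3(BJ)/def2-SVP to ωB97X-D/def2-TZVP//B3LYP-D3(BJ)/def2-SVP raises the barrier, counted from the separated molecules, by 7.2 kcal/mol. The last level changes the functional once again, on that same basis set. In electronic energy in the gas phase, the change from B3LYP-D3(BJ)/def2-SVP to M06-2X/def2-TZVP//B3LYP-D3(BJ)/def2-SVP raises the barrier, counted from the separated molecules, by 5.8 kcal/mol.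

Now the barriers themselves, in the same order. On the optimised structures, the step has a barrier that comes to 5.9 kcal/mol in electronic energy above the separated molecules at B3LYP-D3(BJ)/def2-SVP in the gas phase. The first single point gives a barrier that comes to 8.3 kcal/mol in electronic energy above the separated molecules at ωB97X-D/def2-SVP//B3LYP-D3(BJ)/def2-SVP in the gas phase. The second brings a barrier that comes to 13.1 kcal/mol in electronic energy above the separated molecules at ωB97X-D/def2-TZVP//B3LYP-D3(BJ)/def2-SVP in the gas phase. The third yields a barrier that comes to 11.7 kcal/mol in electronic energy above the separated molecules at M06-2X/def2-TZVP//B3LYP-D3(BJ)/def2-SVP in the gas phase.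

What remains is the energy of the whole step, from the two separate molecules to the ring. The calculation starts here from a -52.8 kcal/mol reaction energy in electronic energy between the separate, relaxed molecules of the two sides at B3LYP-D3(BJ)/def2-SVP in the gas phase. The first single point gives a -57.9 kcal/mol reaction energy in electronic energy between the separate, relaxed molecules of the two sides at ωB97X-D/def2-SVP//B3LYP-D3(BJ)/def2-SVP in the gas phase. The second brings a -51.1 kcal/mol reaction energy in electronic energy between the separate, relaxed molecules of the two sides at ωB97X-D/def2-TZVP//B3LYP-D3(BJ)/def2-SVP in the gas phase. The third yields a -51.0 kcal/mol reaction energy in electronic energy between the separate, relaxed molecules of the two sides at M06-2X/def2-TZVP//B3LYP-D3(BJ)/def2-SVP in the gas phase.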